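`C[C+]([CH:6]=[CH2:5])[C:4](F)=[CH2:3]`

A fluorine atom sits on C4 and a methyl group on the carbon next to C4 in `C[C+]([CH:6]=[CH2:5])[C:4](F)=[CH2:3]>>CC1=[C:4](F)[CH2:3][CH2:5][CH+:6]1`. As drawn, from left to right, this step is a 4 pi electrocyclic ring closure of a pentadienyl cation. The reactant is an open-chain cation with five carbons in a row: C3, C4, an unlabelled central carbon, C6 and C5. The central carbon has no hydrogen. It carries the methyl group and, as drawn, the formal positive charge, and it is bonded to C4 on one side and to C6 on the other. C4 carries the fluorine atom and no hydrogen, and a double bond joins it to C3, a methylene end. C6 carries one hydrogen, and a double bond joins it to C5, the other methylene end. The fluorine atom therefore stands on an inner atom of the chain, one position from C3, while C5 and C6 carry no group beyond their hydrogens. Three atoms separate C3 from C5 along the chain, so a bond between these two ends closes a five-membered ring. C5-C3 forms as the new bond. C5-C6 drops to a single bond, and C4-C3 drops to a single bond. The carbon-fluorine bond and the bond to the methyl group are the same on both sides of the drawn reaction. New in the product `CC1=[C:4](F)[CH2:3][CH2:5][CH+:6]1` is the five-membered carbon ring, in which C3 and C5 are adjacent methylene groups, a double bond joins C4 to the methyl-bearing carbon, and C6 bears the formal positive charge and its one hydrogen. Gas phase, electronic energies, barriers from the reactant at its lowest located minimum; the geometries come from B3LYP-D3(BJ)/def2-SVP. At B3LYP/def2-SVP this step's barrier is 9.9 kcal/mol, at B3LYP-D3(BJ)/def2-SVP 9.1 kcal/mol: a move by -0.8 kcal/mol. The class's own record, 188 steps computed alike: a median move of -1.3 kcal/mol, eight of ten from -2.4 kcal/mol to -0.2 kcal/mol: this step lies inside that span. For a next step of this class computed alike: add the class's median to the barrier at B3LYP/def2-SVP and allow for 1.1 kcal/mol: in eight of ten or more of these steps the sum lay that near the barrier at B3LYP-D3(BJ)/def2-SVP. For this step the sum is 8.6 kcal/mol and the barrier at B3LYP-D3(BJ)/def2-SVP 9.1 kcal/mol: 0.5 kcal/mol apart, within the allowance; without the median added the miss is 0.8 kcal/mol; this step is one of the 188 steps counted.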